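How much does the barrier of this step depend on the method of calculation, and what do I allow for on a next step of the same sort?

Let us begin with the groups on the reacting atoms in `OC1C[CH2:5][CH:6]1[OH:9].[O:2]=[CH2:4]>>OC(C[CH2:5][CH2:4][OH:2])[CH:6]=[O:9]`. What changes in this step is this: a carbon-carbon bond forms, a hydrogen-oxygen bond forms, a carbon-carbon bond breaks, a hydrogen-oxygen bond breaks, a carbon-oxygen single bond becomes a double bond and a carbon-oxygen double bond becomes a single bond; the class of this step holds steps that start from two molecules, taken from a public data set and computed anew, that share one pattern of such changes with it. The class takes in which changing bonds share an atom and leaves out all else in a structure; in size the members go up to 10 non-hydrogen atoms.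

One molecule is a cyclobutane diol, a four-membered carbon ring with a hydroxyl group on each of two neighbouring carbons. C6 is one of those two carbons: it bears one hydrogen and the hydroxyl group O9-H9. Its ring neighbours are C5, a methylene carbon, and the other hydroxyl-bearing carbon. The partner is formaldehyde, with C4 doubly bonded to O2 and two hydrogens on C4. The O9-H9 bond breaks, and the O2-H9 bond forms. C5-C6 breaks, which opens the four-membered ring, and C4-C5 forms. C6-O9 rises to a double bond, and C4-O2 drops to a single bond. At the saddle point the reacting atoms form a ring of six atoms. The product is an open-chain hydroxy aldehyde: C6 is now an aldehyde carbon, and C4 is a methylene carbon that joins C5 and carries the new hydroxyl group O2-H9.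

Barriers from the separated molecules, in electronic energy, in the gas phase, on geometries optimised at B3LYP-D3(BJ)/def2-SVP. +1.8 kcal/mol: by so much this step's barrier moves from M06-2X/def2-TZVP, 44.0 kcal/mol, to ωB97M-V/def2-TZVP, 45.8 kcal/mol. Of its class 119 steps are computed alike: for them that move has a median of +1.4 kcal/mol, and eight of ten lie between -0.2 kcal/mol and +2.2 kcal/mol: this step lies inside that span. The class's median move, +1.4 kcal/mol, is smaller than the allowance, so it is the allowance that counts; the barrier at ωB97M-V/def2-TZVP of a next step computed alike is estimated by its barrier at M06-2X/def2-TZVP with the class's median added, give or take 1.6 kcal/mol: eight of ten or more of the counted steps lay inside. On this step itself the barrier at M06-2X/def2-TZVP lies 1.8 kcal/mol from the one at ωB97M-V/def2-TZVP; the median added brings it to 45.4 kcal/mol, 0.4 kcal/mol away: within the allowance. This step belongs to the 119 steps counted.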